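The structures in `Cl[C:9]#[N+:7][N-:2]c1ccccc1.C[Se][CH:5]=[CH2:6]>>C[Se][C@H:5]1[N:2](c2ccccc2)[N:7]=[C:9](Cl)[CH2:6]1` show which groups stand at the reacting atoms: a phenyl ring on N2, a chlorine on C9, and N7 between these two atoms; in the alkene, a methylselanyl group on C5, while C6 is a methylene end. Two new bonds form, C9-C6 and N2-C5. The product `C[Se][C@@H]1CC(Cl)=NN1c1ccccc1` holds a five-membered ring. The step drawn here, read from left to right, is a 1,3-dipolar cycloaddition of a nitrile imine to an alkene.

How high is the barrier of this step? And which number deserves that name, when one saddle point can be quoted in several kinds of energy and from two starting points? The level is ωB97M-V/def2-TZVP//B3LYP-D3(BJ)/def2-SVP in the gas phase and the energies are given in electronic energy, unless something else is named; a barrier is counted from the separated molecules. The count opens with the bare electronic energy, where this saddle point stands at a 2.1 kcal/mol barrier in electronic energy above the separated molecules at ωB97M-V/def2-TZVP//B3LYP-D3(BJ)/def2-SVP in the gas phase. Zero-point energy is the vibrational energy that a molecule retains even in its lowest vibrational state. Including it brings a 2.7 kcal/mol barrier in electronic energy with zero-point energy above the separated molecules at ωB97M-V/def2-TZVP//B3LYP-D3(BJ)/def2-SVP in the gas phase. The next kind of energy is enthalpy, which brings a 2.6 kcal/mol barrier in enthalpy above the separated molecules at ωB97M-V/def2-TZVP//B3LYP-D3(BJ)/def2-SVP in the gas phase. The move to free energy then yields a 14.9 kcal/mol barrier in free energy (harmonic, 1 atm) above the separated molecules at ωB97M-V/def2-TZVP//B3LYP-D3(BJ)/def2-SVP in the gas phase. Seen as a shift, going from electronic energy to free energy (harmonic, 1 atm) at B3LYP-D3(BJ)/def2-SVP in the gas phase raises the barrier, counted from the separated molecules, by 12.8 kcal/mol. The treatment of the low modes enters next, with a 16.4 kcal/mol barrier in free energy (low modes after Grimme, 1 atm) above the separated molecules at ωB97M-V/def2-TZVP//B3LYP-D3(BJ)/def2-SVP in the gas phase. The standard state is the remaining setting, and it appears in a 13.0 kcal/mol barrier in free energy (harmonic, 1 M) above the separated molecules at ωB97M-V/def2-TZVP//B3LYP-D3(BJ)/def2-SVP in the gas phase. The same setting, combined with the low-mode treatment, appears in a 14.5 kcal/mol barrier in free energy (low modes after Grimme, 1 M) above the separated molecules at ωB97M-V/def2-TZVP//B3LYP-D3(BJ)/def2-SVP in the gas phase.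

From where is the barrier counted? The two partners also form a complex, and this minimum at the reactant end of the path is a starting point of its own. Placed on that zero, the saddle point stands at a 7.9 kcal/mol barrier in electronic energy above the complex of the two partners at ωB97M-V/def2-TZVP//B3LYP-D3(BJ)/def2-SVP in the gas phase. The free-energy count from the same zero shows a 9.5 kcal/mol barrier in free energy (harmonic, 1 atm) above the complex of the two partners at ωB97M-V/def2-TZVP//B3LYP-D3(BJ)/def2-SVP in the gas phase. Counted from the complex of the two partners the barrier in electronic energy at B3LYP-D3(BJ)/def2-SVP in the gas phase is 7.9 kcal/mol higher than counted from the separated molecules. The depth of the complex is no sharp number here: in a double-zeta basis close partners borrow each other's basis functions, and that lowers both the complex and the transition state by a few kcal/mol against the separated molecules.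

Where does the step lead? The step has a -71.6 kcal/mol reaction energy in electronic energy between the minima at the two ends of the path at ωB97M-V/def2-TZVP//B3LYP-D3(BJ)/def2-SVP in the gas phase. The path has a -65.0 kcal/mol reaction energy in electronic energy between the minima at the two ends of the path at B3LYP-D3(BJ)/def2-SVP in the gas phase.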